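From one starting structure, which alkene does a single hydrogen shift reach over the smaller barrier, the Z or the E?

The start is `FC(F)(F)O[CH2:3][C:9][Cl:6]`. Reading it off: an oxygen links a trifluoromethyl group to C3, C3 carries two hydrogens, one of them named H3, and C3 is joined to C9. C9 has just two neighbours, C3 and Cl6, and bears no hydrogen. The change as drawn for the Z case is `FC(F)(F)O[CH2:3][C:9][Cl:6]>>FC(F)(F)O/[CH:3]=[CH:9]\[Cl:6]`. H3 moves from C3 to C9: H3-C9 forms, H3-C3 breaks, and C3-C9 rises to a double bond. Count hydrogens as a check: C3 has two at the start and one in either alkene, and C9 has none at the start and one in either alkene. The trifluoromethyl group and its link to the oxygen stay untouched.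

The rival route has this very list of bonds, so the fork lies in the name of the product alone. The Z-alkene path ends in `FC(F)(F)O/[CH:3]=[CH:9]\[Cl:6]`, with the oxygen on C3 and Cl6 on C9 on one side of the double bond. The E-alkene path ends in `FC(F)(F)O/C=C/Cl`, with those two on opposite sides. The reactant has no such double bond, so the Z or E label exists only in the products.

Open points for these notes. How far has H3 got between C3 and C9 at each transition state? Where do the two saddle points differ in charge? How high is each barrier from the shared start?

By bond order is meant the Wiberg bond order in the IAO basis, by charge the IAO charge, at B3LYP-D3(BJ)/def2-SVP. Following the Z-alkene path to its transition state, has H3 come off C3 further than it has settled on C9? In the calculation, H3-C3 and H3-C9 are about equally far along at the Z-alkene transition state. For the E-alkene path, in turn, H3-C3 and H3-C9 are about equally far along at the E-alkene transition state. Setting the two saddle points side by side, the two paths are about the same in the mean share of their change in bond order that the two forming and breaking bonds have made, the charge on H3 and the synchronicity, all at the transition state.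

Next, the two carbons of the new double bond. The oxygen stands on C3, and Cl6 stands on C9, the carbon that receives H3. For the oxygen-bearing carbon, the charge on C3 at the E-alkene transition state, 0.06 e, is more positive than that at the Z-alkene transition state, 0.01 e. For the chlorine-bearing one, the charge on C9 at the Z-alkene transition state, -0.26 e, is more positive than that at the E-alkene transition state, -0.29 e.

Now the heights asked about above. What follows is electronic energy at ωB97M-V/def2-TZVP on geometries from B3LYP-D3(BJ)/def2-SVP in the gas phase wherever nothing else is named, with each barrier counted from the reactant at its lowest located minimum. With the start held in common, going from the Z-alkene path to the E-alkene path raises the barrier in electronic energy above the reactant at its lowest located minimum at ωB97M-V/def2-TZVP//B3LYP-D3(BJ)/def2-SVP in the gas phase by 4.6 kcal/mol, from 9.2 kcal/mol to 13.8 kcal/mol. For the fork drawn at the top, the Z-alkene path is favoured over the E-alkene path, of the paths computed. At the other end of the two paths, the reaction energy in electronic energy between the separate, relaxed molecules of the two sides at ωB97M-V/def2-TZVP//B3LYP-D3(BJ)/def2-SVP in the gas phase on the Z-alkene path, -56.7 kcal/mol, and that on the E-alkene path, -55.8 kcal/mol, are about the same. A second pair of barriers comes from the method behind the geometries, and there the barrier in electronic energy above the reactant at its lowest located minimum at B3LYP-D3(BJ)/def2-SVP in the gas phase on the E-alkene path, 14.2 kcal/mol, is higher than that on the Z-alkene path, 9.3 kcal/mol.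

Does the charge on C3 at the transition state go along with the barrier in this pair?

In this pair the lower barrier in electronic energy above the reactant at its lowest located minimum at ωB97M-V/def2-TZVP//B3LYP-D3(BJ)/def2-SVP in the gas phase goes with the less positive charge on C3 at the transition state.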